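Look at the reactant with me, `C[C:6]1=[CH:2][C:1](=[O:7])[N:3](C)C1`, and read off what sits where. It is a five-membered ring. N3 carries a methyl group and is bonded to the carbonyl carbon C1, which bears O7. C1 is joined to C2, and C2 is double-bonded to C6, which carries a methyl group of its own. A ring methylene links C6 back to N3. Now the product, `C[C@@:6]1([CH:2]=[C:1]=[O:7])C[N:3]1C`. There N3, C6 and that same methylene make a three-membered ring, and C6 bears a side chain of C2, C1 and O7 with two cumulated double bonds.

Which bonds must change? N3-C6 forms and N3-C1 breaks. C6-C2 drops to a single bond, and C1-C2 rises to a double bond. The reacting atoms N3, C1, C2 and C6 make a ring of four atoms at the transition state.

What would you say from the drawings alone? A forecaster who saw only the structures reasoned that the product gives up the amide delocalisation and takes on a small ring and a ketene group. It reasoned that the step should therefore be strongly uphill, so the transition state was expected to be late. The forecaster argued that the amide bond would have to loosen before the nitrogen lone pair could reach C6, so N3-C1 was expected to change before N3-C6. The forecaster pictured a single passage over one barrier, and it expected no intermediate on the way. It expected a very high barrier.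

Two conventions, then we walk the path. For energies, unless something else is named, an energy here is an electronic energy at B3LYP-D3(BJ)/def2-SVP in the gas phase, and a barrier is counted from the minimum at the reactant end of the path. For the bonds, bond orders are Wiberg bond orders in the IAO basis and charges are IAO charges.

Keep your eye on the two bonds to nitrogen. Near the top of the climb, at 26% of the stretch of the path in which the bonds change the electronic energy at B3LYP-D3(BJ)/def2-SVP in the gas phase is 79.8 kcal/mol above the minimum at the reactant end of the path, with N3-C6 at 1.87 Å (bond order 0.41), N3-C1 at 1.59 Å (0.75). Where is the saddle point itself? The calculation places it close by: the transition state lies at 31% of the stretch of the path in which the bonds change. How high is it? The calculation gives a barrier in electronic energy above the minimum at the reactant end of the path at B3LYP-D3(BJ)/def2-SVP in the gas phase that comes to 80.8 kcal/mol. On the same geometries the second level gives a barrier in electronic energy above the minimum at the reactant end of the path at ωB97M-V/def2-TZVP//B3LYP-D3(BJ)/def2-SVP in the gas phase that comes to 80.3 kcal/mol. On the height, the blind forecast of 60.0 kcal/mol for the barrier in electronic energy above the minimum at the reactant end of the path at B3LYP-D3(BJ)/def2-SVP in the gas phase was 20.8 kcal/mol too low.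

Now look again at the same two bonds, this time at the product end of the stretch, where the ketene side chain is to be set free from nitrogen. There, at 97% of the stretch of the path in which the bonds change the electronic energy at B3LYP-D3(BJ)/def2-SVP in the gas phase is 63.9 kcal/mol above the minimum at the reactant end of the path, with N3-C6 at 1.46 Å (bond order 0.93), N3-C1 at 2.25 Å (0.12).

How many stages does the path have? On its shape, the blind forecast that the path would run in one stage holds: the path has a single stage. And the position of the saddle point? Here the forecast that the transition state would be late does not hold: judged by how far the bond changes have come, the transition state is central. What of the sequence of the two nitrogen bonds? The calculation gives a midpoint for each: N3-C6 is half changed at 29% of the stretch of the path in which the bonds change, and N3-C1 is half changed at 45% of that stretch. On the sequence, the blind forecast that N3-C1 would change before N3-C6 along the path has the numbers leaning against it: they put N3-C6 ahead, though not by enough on every measure for a firm call.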